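Let us begin at the reactant end of the path, before any bond has started to change. What do you have in front of you? Read the step from left to right: `C/[CH:9]=[CH:2]/[CH2:7][SiH2:6]c1ccc(C(F)(F)F)cc1>>C[C@H:9]([CH:2]=[CH2:7])[SiH2:6]c1ccc(C(F)(F)F)cc1`. As drawn, from left to right, this step is a 1,3-silyl shift of an allylsilane.

So which atoms do you watch? Start with the chain of the reactant. It runs from a methyl group to C9, on to C2, on to C7 and then to the silicon atom, Si6. C9 and C2 carry the carbon-carbon double bond, drawn trans, and each of them bears one hydrogen. C7 is a methylene group standing between C2 and Si6. Silicon carries four groups: C7, two hydrogens and an aryl ring, a benzene ring with a trifluoromethyl group in the para position counted from silicon.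

What does the right-hand side hold? The same atoms, connected differently. Silicon now sits on C9, and the chain ends in a vinyl group made of C2 and C7, with C7 as its methylene end. C9 now bears four different groups: the methyl group, one hydrogen, Si6 and C2. That makes C9 a stereocentre, and the product is drawn as one enantiomer. Silicon keeps its two hydrogens and its aryl ring.

Which bonds change, then? Si6-C9 forms. Si6-C7 breaks. C7-C2 rises to a double bond, and C2-C9 drops to a single bond. You can read that as one silicon-carbon bond made, one silicon-carbon bond lost, and the carbon-carbon double bond changing place along the chain. No hydrogen moves, and reactant and product are isomers.

What sits at the reacting atoms? Of the three chain carbons, C9 alone bears a carbon group outside the chain, the methyl group. C2 bears one hydrogen, and C7 bears two. Silicon therefore leaves a methylene carbon and arrives at a carbon bearing a methyl group, taking its aryl ring and its two hydrogens along.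

How far have the two silicon-carbon bonds come at the top of the path, and where does this step stand among its like?

Counted from the minimum at the reactant end of the path, the energies are electronic, at B3LYP-D3(BJ)/def2-SVP in the gas phase; how far a bond has come is measured by the share made of its change in Wiberg bond order from end to end of the path. 48.1 kcal/mol is the barrier, +3.4 kcal/mol the reaction energy. At the saddle point Si6-C9 measures 2.29 Å (bond order 0.29) and Si6-C7 measures 2.33 Å (bond order 0.27). There the two forming and breaking bonds have come 52% of their way on the mean; in its class, 45 steps computed alike, the median is 52% and eight of ten lie between 50% and 54%: this step lies inside that span. Up to a reaction energy of +4.2 kcal/mol, their median, these steps make up the less uphill half, with saddle points at a median of 51%; the other half at 53%: in this class the bonds have come less far at the saddle points of the less uphill steps; this step is of the less uphill half. Beside two other classes computed alike, from the most downhill on, each with its median reaction energy and the median of how far the bonds have come at its saddle points: 279 steps of the kind a 1,3-dipolar cycloaddition of a nitrile imine to an alkene: -56.1 kcal/mol, 23%; 111 steps of the kind a Chapman rearrangement: -18.7 kcal/mol, 46%; this step's own class, 45 steps: +4.2 kcal/mol, 52%. Of every 100 steps of this step's class 0 have the bond in Si6-C9's place further along at the saddle point, 100 the one in Si6-C7's place, and in 0 the two are level or no call can be made; in this step Si6-C7 is the further along. A next step of this step's class has 2 points to allow for around the class's median: eight of ten or more of its steps keep within that; less far the less uphill that next step is.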